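The forecaster could see the structures, the bonds that change, the level and the medium, and it could see no number of the calculation. It had no energy and no length to lean on. The reaction as drawn is `C1(=O)[C@@H](C[C@@H]2C(c3[c:7](OC2)[cH:6][cH:1]c(Br)c3)=O)SC(=O)N1.[CH3:2]>>[C@@H]1(C[C@@H]2C(NC(S2)=O)=O)C(=O)C2=CC(=[CH:1][C@@H:6]([C:7]2OC1)[CH3:2])Br`.

What happens here is an addition of a small carbon radical to a carbon of a six-membered aromatic ring.

Which atoms are involved? C6 carries a hydrogen in the substrate and sits in the benzene ring between C1 and C7. C7 bears the ring oxygen. In the product, C6 is bonded to C2 and to one hydrogen, and C7 is drawn as the radical carbon. C6-C2 is the new bond.

How high should the barrier be? The forecaster reasoned that a methyl radical is small and nearly neutral in polarity, so substituent effects should be modest. It thought that the oxygen on C7 would help the adduct slightly through its lone pair. The bromine and the ketone carbonyl were expected to act only through mild inductive polarisation. The forecaster judged C6 open to attack. The distant side chain was expected to play no direct part. The forecaster concluded that the barrier should lie close to that of methyl addition to benzene, perhaps slightly lower. It reasoned that bringing the two separated species together should add an entropy cost to the electronic barrier.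

How long should the forming bond be at the saddle point? The forecaster reasoned that a moderately exothermic step with a real barrier should have an early transition state. It expected the forming bond between C6 and the methyl carbon to be long there.

Now the calculation. The scale is gas-phase free energy (Grimme's treatment of low modes, 298 K, 1 atm), from the separated molecules. A neural network potential named OrbMol v2 supplied both energies and geometries.

What does the addition at C6 cost? The calculation returns a barrier that comes to 17.5 kcal/mol. The blind guess of 17.5 kcal/mol for the barrier is exactly the calculated value. One initial conformer lies behind the barrier.

And the step as a whole? The two sides are separated by a reaction energy that comes to -7.0 kcal/mol between the separated, relaxed molecules of the two sides.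

What happens in the ring around C6? On the side of the oxygen-bearing carbon, the optimised structures have C7-C6 at 1.39 Å at the path's reactant end, a C7-C6 distance of 1.41 Å in the transition structure and a C7-C6 distance of 1.49 Å at the product end. On the other side of C6, they have a C6-C1 length of 1.38 Å at the start of the path, a C6-C1 distance of 1.40 Å in the transition structure and a C6-C1 distance of 1.50 Å at the path's product end.

That leaves the new bond. Its two computed values are a C6-C2 distance of 1.55 Å in the path's last minimum and a C6-C2 distance of 2.21 Å in the transition structure. The forecast of 2.27 Å for C6-C2 is 0.06 Å longer than the calculated value. The potential aims to copy ωB97M-V with def2-TZVPD. The energy of the separated reactants was raised by four tenths of a kcal/mol, a correction fitted to DFT on steps of this kind.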